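In `C[C-:5]1N[N@H+:3]1[CH2:4]C>>C[C:5]1([CH2:4]C)N[NH:3]1`, the bond to be made is C5-C4 and the bond to be broken is C4-N3. The steps of one class all share one pattern of changing bonds between the same elements; in this step a carbon-carbon bond forms and a carbon-nitrogen bond breaks; the members are steps that start from one molecule, taken from a public data set and computed anew. Of a structure only the changing bonds, and which of them have an atom in common, decide on membership; 10 non-hydrogen atoms is the largest member's size. The reactant is one molecule built on a three-membered ring of the carbon C5, the nitrogen N3 and a second, unlabelled nitrogen that carries one hydrogen. C5 bears a formal negative charge, and outside the ring it holds a methyl group and no hydrogen. N3 bears a formal positive charge, and outside the ring it holds one hydrogen and an ethyl group, attached through the methylene carbon C4. The two charges stand on adjacent ring atoms and cancel over the molecule as a whole. C4 is one bond from N3 and two bonds from C5, and the whole ethyl group passes between these two ring atoms in the step. The product has no formal charges: its new bond C5-C4 gives the ring carbon an ethyl group beside its methyl group, and N3 now bears one hydrogen as its sole substituent outside the ring. Counted from the minimum at the reactant end of the path: electronic energies, gas phase, geometries from B3LYP-D3(BJ)/def2-SVP throughout. Between M06-2X/def2-TZVP and ωB97M-V/def2-TZVP this step's barrier moves by -0.9 kcal/mol: from 59.3 kcal/mol to 58.4 kcal/mol. The 155 steps of its class computed alike show -0.4 kcal/mol in the median for that change, eight of ten between -1.3 kcal/mol and +1.2 kcal/mol: this step lies inside that span. The class's median move, -0.4 kcal/mol, is small: what counts on a next step of this class computed alike is the allowance: the barrier at M06-2X/def2-TZVP with the median added came within 1.6 kcal/mol of the barrier at ωB97M-V/def2-TZVP in eight of ten or more of these steps. If nothing is added, this step's barrier at M06-2X/def2-TZVP is 0.9 kcal/mol off the one at ωB97M-V/def2-TZVP; the class's median added gives a sum of 58.9 kcal/mol, 0.5 kcal/mol away: within the allowance. The 155 steps counted include this step.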